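Question: how high is the barrier for the loss of dinitrogen from `[N-:5]=[N+:2]=[N:8][C:6](=O)[c:7]1cc(F)cc(F)c1`, and how does that number depend on how it is quoted?

Read the structures as drawn. The carbonyl carbon C6 carries three things: its oxygen, the ring carbon C7 of a benzene ring with two fluorine atoms, and the azide nitrogen N8. N8 is bonded on to N2, which bears the formal positive charge, and N2 to the terminal N5, which bears the negative one. The products are `[N:5]#[N:2]` and `O=[C:6]=[N:8][c:7]1cc(F)cc(F)c1`. To get there, C7-C6 breaks, C7-N8 forms, and N8-N2 breaks. All of this happens in the same step: `O=[C:6]([N:8]=[N+:2]=[N-:5])[c:7]1cc(F)cc(F)c1>>[N:5]#[N:2].O=[C:6]=[N:8][c:7]1cc(F)cc(F)c1`.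

The forecaster reasoned that an aryl ring migrates readily, because its ring carbon could bridge between the carbonyl carbon and the nitrogen. It reasoned that the two fluorine atoms pull electron density away from the ring, so the barrier should be slightly raised against that of a plain phenyl ring. The forecaster inferred the size of the barrier from the moderately elevated temperatures at which such azides would rearrange. For the reaction energy it expected a strongly favourable value, because a very stable dinitrogen molecule would be released and the azide linkages would be traded for stronger cumulated double bonds.

Now the energies, under one convention: what follows is electronic energy at ωB97M-V/def2-TZVP on geometries from B3LYP-D3(BJ)/def2-SVP in the gas phase wherever nothing else is named, with each barrier counted from the reactant at its lowest located minimum. The saddle point of the migration stands as a 32.0 kcal/mol barrier in electronic energy above the reactant at its lowest located minimum at ωB97M-V/def2-TZVP//B3LYP-D3(BJ)/def2-SVP in the gas phase. The blind forecast of 28.0 kcal/mol for the barrier in electronic energy above the reactant at its lowest located minimum at ωB97M-V/def2-TZVP//B3LYP-D3(BJ)/def2-SVP in the gas phase lies 4.0 kcal/mol under the calculated value. For the two products, the calculation finds a reaction energy of -53.4 kcal/mol in electronic energy between the separate, relaxed molecules of the two sides at ωB97M-V/def2-TZVP//B3LYP-D3(BJ)/def2-SVP in the gas phase. On that energy balance, the blind forecast of -35.0 kcal/mol for the reaction energy in electronic energy between the separate, relaxed molecules of the two sides at ωB97M-V/def2-TZVP//B3LYP-D3(BJ)/def2-SVP in the gas phase lies 18.4 kcal/mol over the calculated value.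

The starting point of the count comes next. Taken from the other zero, the result is a 32.0 kcal/mol barrier in electronic energy above the minimum at the reactant end of the path at ωB97M-V/def2-TZVP//B3LYP-D3(BJ)/def2-SVP in the gas phase.

Then the level of theory, on unchanged geometries: the barrier in electronic energy above the reactant at its lowest located minimum in the gas phase, always with the saddle point and the minima on both sides as optimised at B3LYP-D3(BJ)/def2-SVP, comes to 41.3 kcal/mol at B3LYP-D3(BJ)/def2-SVP, 39.5 kcal/mol at PBE0-D3(BJ)/def2-TZVP, 43.6 kcal/mol at ωB97X-D/def2-SVP, 36.8 kcal/mol at ωB97X-D/def2-TZVP and 32.0 kcal/mol at ωB97M-V/def2-TZVP. As shifts against the level of the geometry, set against B3LYP-D3(BJ)/def2-SVP, PBE0-D3(BJ)/def2-TZVP//B3LYP-D3(BJ)/def2-SVP lowers the barrier, counted from the reactant at its lowest located minimum, by 1.8 kcal/mol, both in electronic energy in the gas phase. Set against B3LYP-D3(BJ)/def2-SVP, ωB97X-D/def2-SVP//B3LYP-D3(BJ)/def2-SVP raises the barrier, counted from the reactant at its lowest located minimum, by 2.3 kcal/mol, both in electronic energy in the gas phase. Set against B3LYP-D3(BJ)/def2-SVP, ωB97X-D/def2-TZVP//B3LYP-D3(BJ)/def2-SVP lowers the barrier, counted from the reactant at its lowest located minimum, by 4.4 kcal/mol, both in electronic energy in the gas phase.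

The medium closes the answer. For acetonitrile, going from the gas phase to a conductor-like polarizable continuum model of acetonitrile at B3LYP-D3(BJ)/def2-SVP, in electronic energy, lowers the barrier, counted from the reactant at its lowest located minimum, by 2.1 kcal/mol, and going from the gas phase to the SMD (solvation model based on density) continuum model of acetonitrile at B3LYP-D3(BJ)/def2-SVP, in electronic energy, lowers the barrier, counted from the reactant at its lowest located minimum, by 1.7 kcal/mol. For toluene, going from the gas phase to a conductor-like polarizable continuum model of toluene at B3LYP-D3(BJ)/def2-SVP, in electronic energy, lowers the barrier, counted from the reactant at its lowest located minimum, by 1.2 kcal/mol, and going from the gas phase to the SMD (solvation model based on density) continuum model of toluene at B3LYP-D3(BJ)/def2-SVP, in electronic energy, moves the barrier, counted from the reactant at its lowest located minimum, by 0.6 kcal/mol, which counts as about the same.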